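Begin with the ring of six reacting atoms at the saddle point of `CO[c:9]1[cH:3][cH:5]o[cH:2]1.CCC[CH:7]=[O:4]>>CCC[C@@H:7]1[C@H:5]2O[C@H:2]([C:9](OC)=[CH:3]2)[O:4]1`: C5, C3, C9, C2, O4 and C7. The step drawn here, read from left to right, is a hetero-Diels-Alder reaction of a diene with a heterodienophile.

Read the left side with me. In `CO[c:9]1[cH:3][cH:5]o[cH:2]1` you have a five-membered ring with one oxygen, and C2 and C5 are the two carbons bonded to that oxygen. The methoxy group stands on C9, which is bonded to C2 and C3. In `CCC[CH:7]=[O:4]` the carbonyl group is C7 and O4, and a propyl chain stands on C7.

What must happen to reach the right side? C5-C7 forms and C2-O4 forms. C7-O4 drops to a single bond. C5-C3 and C9-C2 each drop to a single bond, and C3-C9 rises to a double bond. This saddle point is endo, with propyl as the reference group.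

Where do the structures come from? The saddle point and the minima on both sides were optimised at B3LYP-D3(BJ)/def2-SVP, and each other level you meet here is a single point on those geometries. So what is open? How high is the barrier at each level, and how far does the number differ from one level to another? Unless the sentence names something else, read every energy as electronic energy at B3LYP-D3(BJ)/def2-SVP in the gas phase and every barrier as measured from the separated molecules.

Keep the geometries and change the basis set. From B3LYP-D3(BJ)/def2-SVP to B3LYP-D3(BJ)/6-31G(d)//B3LYP-D3(BJ)/def2-SVP the barrier, counted from the separated molecules, falls by 1.5 kcal/mol; both barriers are in electronic energy in the gas phase. Now return to the starting level and change the functional. From B3LYP-D3(BJ)/def2-SVP to ωB97X-D/def2-SVP//B3LYP-D3(BJ)/def2-SVP the barrier, counted from the separated molecules, rises by 1.8 kcal/mol; both barriers are in electronic energy in the gas phase. Change the basis set on top of that, and you reach the last level. From B3LYP-D3(BJ)/def2-SVP to ωB97X-D/def2-TZVP//B3LYP-D3(BJ)/def2-SVP the barrier, counted from the separated molecules, rises by 4.6 kcal/mol; both barriers are in electronic energy in the gas phase.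

Those are the differences, so what are the barriers themselves? With the saddle point and the minima on both sides kept as optimised at B3LYP-D3(BJ)/def2-SVP, the barrier in electronic energy above the separated molecules in the gas phase comes to 24.1 kcal/mol at B3LYP-D3(BJ)/def2-SVP, 22.6 kcal/mol at B3LYP-D3(BJ)/6-31G(d), 25.9 kcal/mol at ωB97X-D/def2-SVP and 28.7 kcal/mol at ωB97X-D/def2-TZVP.

Now the other end of the path: where does `CCC[C@H]1O[C@@H]2O[C@H]1C=C2OC` lie against `COc1ccoc1` and `CCCC=O`? The calculation arrives at a reaction energy of 1.7 kcal/mol between the separate, relaxed molecules of the two sides, in electronic energy at B3LYP-D3(BJ)/def2-SVP in the gas phase. Beside it stands a reaction energy of -0.9 kcal/mol between the separate, relaxed molecules of the two sides, in electronic energy at B3LYP-D3(BJ)/6-31G(d)//B3LYP-D3(BJ)/def2-SVP in the gas phase. Then comes a reaction energy of -2.7 kcal/mol between the separate, relaxed molecules of the two sides, in electronic energy at ωB97X-D/def2-SVP//B3LYP-D3(BJ)/def2-SVP in the gas phase. The series closes with a reaction energy of 0.4 kcal/mol between the separate, relaxed molecules of the two sides, in electronic energy at ωB97X-D/def2-TZVP//B3LYP-D3(BJ)/def2-SVP in the gas phase. Outside that comparison, ωB97M-V/def2-TZVP, which benchmarks usually find more accurate, gives this step a reaction energy of -3.1 kcal/mol on the same geometries. In electronic energy the step is therefore downhill, not uphill.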